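Six atoms in a loop. That was the forecaster's first thought, and I start there too. I read the reaction as drawn: `C/[CH:8]=[N:3]\[C:4](=O)[CH:9](C)[CH3:6]>>C[CH:9]=[CH2:6].C[CH2:8][N:3]=[C:4]=O`. The reactant is `C/[CH:8]=[N:3]\[C:4](=O)[CH:9](C)[CH3:6]`. H6 sits on the methyl carbon C6. C6 is bonded to C9, C9 to the carbonyl carbon C4, C4 to N3, and N3 to the imine carbon C8. Close the loop from C8 back to H6 and I count six atoms. The bond C8-H6 forms. The bond C6-H6 breaks. The bond C9-C4 breaks. What falls out is `C=CC` and `CCN=C=O`.

Now the forecaster's reasoning, which I retell before I touch any number. The forecaster pictured one cyclic shift of the hydrogen and the electrons around that loop. It reasoned that the imine carbon next to a carbonyl group should be a willing acceptor for a hydride-like hydrogen. It thought that this would bring the climb under that of an all-hydrocarbon version of the same step. The forecaster argued that the cost should still be felt, since a carbon-carbon single bond would have to be cut with no polar surroundings to help. The methyl group on C9 was thought to help the growing alkene only modestly. For the geometry, the forecaster expected the hydrogen roughly midway between its two carbons, with the new bond to C8 still somewhat stretched. It expected the bond from C9 to C4 to be considerably stretched but not yet gone. From that balance of partly made and partly cut bonds, the forecaster concluded that the saddle point should be central.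

I commit to the hydrogen as my opening question. Where does it sit? The optimised saddle point has a C8-H6 distance of 1.33 Å at the transition state, and the forecast of 1.40 Å for C8-H6 is 0.07 Å longer than the calculated value and counts as a hit. Its other partner is the methyl carbon: C8-H6 at the transition state, 1.33 Å, and C6-H6, 1.34 Å, are about the same.

Next, the heavy-atom bond. It starts with a C9-C4 distance of 1.53 Å at the reactant end of the path. At the top of the path I find a C9-C4 distance of 2.03 Å at the transition state. On this stretch, the forecast of 2.10 Å for C9-C4 is 0.07 Å longer than the calculated value and counts as a hit.

How far along is each bond? I need a convention for that: charges are IAO charges and bond orders are Wiberg bond orders in the IAO basis. With it, C8-H6 has made 49% of its change in bond order at the transition state, and C6-H6 has made 51% of its change in bond order. For the heavy-atom bond, C9-C4 has made 56% of its change in bond order. Across the set, the three forming and breaking bonds have made 52% of their change in bond order on average. That brings me to the place of the saddle point on the path. The blind forecast that the transition state would be central holds: the saddle point is central.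

What remains is the height. I fix the terms once: unless something else is named, an energy here is an electronic energy at B3LYP-D3(BJ)/def2-SVP in the gas phase, and a barrier is counted from the minimum at the reactant end of the path. The climb from `C/C=N\C(=O)C(C)C` comes out as a barrier of 45.1 kcal/mol in electronic energy above the minimum at the reactant end of the path at B3LYP-D3(BJ)/def2-SVP in the gas phase. Concerning that height, the blind forecast of 36.0 kcal/mol for the barrier in electronic energy above the minimum at the reactant end of the path at B3LYP-D3(BJ)/def2-SVP in the gas phase lies 9.1 kcal/mol under the calculated value. B3LYP-D3(BJ)/def2-SVP puts this step's barrier too low: on the same geometries ωB97M-V/def2-TZVP gives 54.0 kcal/mol.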